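The ring of atoms in which the bonds change takes its five members from two molecules, as the reaction shows: `CC(=O)[C:2]#[N+:1][O-:3].C1C[C:6](=[O:7])C1>>CC(=O)[C:2]1=[N:1][O:3][C:6]2(CCC2)[O:7]1`. As drawn, from left to right, this step is a 1,3-dipolar cycloaddition of a nitrile oxide to a carbonyl group. One partner, `CC(=O)[C:2]#[N+:1][O-:3]`, is an open chain in which C2 is triple-bonded to N1. N1 bears a formal positive charge, O3 bears a formal negative charge, and an acetyl group stands on C2. The other partner, `C1C[C:6](=[O:7])C1`, is cyclobutanone, a ketone with a four-membered carbon ring, in which C6 is the carbonyl carbon and O7 the carbonyl oxygen. The nitrile oxide gives the five-membered ring C2, N1 and O3; the ketone gives it C6 and O7. On the right stands one molecule, `CC(=O)[C:2]1=[N:1][O:3][C:6]2(CCC2)[O:7]1`. Two bonds are new in it: C2-O7 forms between the nitrile oxide carbon and the ketone oxygen, and O3-C6 forms between the nitrile oxide oxygen and the ketone carbon. No bond between labelled atoms is gone on the product side, but two of them are drawn with a reduced multiplicity. O7-C6 drops to a single bond, and C2-N1, triple on the left, is a double bond on the right. The formal charges on N1 and O3 are absent from the product. C6 is now a spiro centre, an atom shared by the new five-membered ring and the four-membered carbon ring. The class is one in which two molecules become one; for both reaction energies the reactant side's energy is taken off the product side's: a difference between the separate, relaxed molecules of the two sides; geometries, harmonic frequencies and energies are all computed at B3LYP-D3(BJ)/def2-SVP in the gas phase; 298.15 K, every species an ideal gas at 1 atm; the entropy term means minus the temperature times the entropy of the product side less that of the reactant side, so lost entropy shows as a plus. This step's reaction energy is -31.6 kcal/mol in electronic energy and -14.4 kcal/mol in free energy: a correction of +17.2 kcal/mol. By itself the entropy term is +14.7 kcal/mol: of two molecules' translation and rotation only one molecule's is left in the product; zero-point energy and thermal enthalpy make up the other +2.5 kcal/mol of the correction. Over all 30,148 computed steps in which two molecules become one, whatever their class, none larger than 28 non-hydrogen atoms, the corrections have +18.1 kcal/mol as their median, and four in five of them lie from +16.0 kcal/mol to +19.8 kcal/mol; so the rule by the count of molecules reads, for a step of no known class: its electronic reaction energy plus 18.1 kcal/mol, with 2.1 kcal/mol as the margin. The margin is too narrow for some kinds of joining, though, whose correction is only about 15 kcal/mol. In this one class 75 steps are counted: median correction +17.4 kcal/mol, four fifths of them between +16.2 kcal/mol and +18.4 kcal/mol; this step's own correction lies inside that range. On a further step of the class the estimate of the reaction energy in free energy is its electronic reaction energy plus 17.4 kcal/mol, with a margin of 1.2 kcal/mol (that range's widest reach from the median: at least four in five of the counted corrections are inside that margin); the margins told here describe the correction's spread, not the reaction energy's accuracy. On this step, by the count of molecules alone, -31.6 kcal/mol plus 18.1 kcal/mol gives -13.5 kcal/mol, which lies 0.9 kcal/mol from the computed -14.4 kcal/mol: inside the count's margin of 2.1 kcal/mol. With the class's median instead, -31.6 kcal/mol plus 17.4 kcal/mol makes -14.2 kcal/mol, 0.2 kcal/mol away from the computed -14.4 kcal/mol, inside the class's margin of 1.2 kcal/mol; the nearer estimate is the class's. B3LYP-D3(BJ)/def2-SVP puts this step's electronic reaction energy too high: on the same geometries ωB97M-V/def2-TZVP gives -39.4 kcal/mol.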